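The bonds at stake are labelled in `CO[C:8](C)=[C:5]=O.FC(F)[CH:3]=[O:7]>>CO[C@@:8]1(C)[C:5](=O)[O:7][C@@H:3]1C(F)F`. One molecule is methoxy(methyl)ketene, in which C8 is doubly bonded to C5 and C5 is doubly bonded to the ketene oxygen. C8 bears a methoxy group and a methyl group, and C5 bears nothing beyond its two double bonds. The other molecule is difluoroacetaldehyde, an aliphatic aldehyde: its carbonyl carbon C3 bears one hydrogen and a difluoromethyl group, and its carbonyl oxygen is O7. Two bonds form between the molecules: C8-C3 joins the end carbon of the ketene to the aldehyde carbon, and C5-O7 joins the middle carbon of the ketene to the aldehyde oxygen. C8-C5 drops to a single bond, and C3-O7 drops to a single bond. No atom departs from either molecule. The product holds one new four-membered ring. In that ring C5 is a carbonyl carbon, O7 an ester oxygen, and C8 and C3 are drawn as stereocentres. The numbers of 43 reactions of our own computing, each, as drawn, a [2+2] cycloaddition of a ketene with a carbonyl compound to a beta-lactone, stand together on a card (a summary in numbers, counted over reactions of one class) of this reaction's class; all of them pair dichloroketene, or a ketene with a methyl group and a further group on its end carbon, with an aliphatic aldehyde. At ωB97M-V/def2-TZVP//B3LYP-D3(BJ)/def2-SVP in the gas phase, all energies are electronic; a barrier counts from the separated molecules. Half of the card's barriers lie under 20.5 kcal/mol, half over it; the middle eight tenths reach from 14.8 kcal/mol to 26.1 kcal/mol. As an estimate for a member left out, the median of the others has a mean absolute error of 3.4 kcal/mol; for 37% of the members it lies within two kcal/mol. The card's estimate for this reaction, made without it, comes to 20.5 kcal/mol. This reaction's barrier from the calculation itself is 13.7 kcal/mol. Against the card's middle eight tenths this barrier lies under the span's lower end. Estimate and calculation lie 6.8 kcal/mol apart, the estimate too high; on the mean the card errs by 3.4 kcal/mol, so this miss is the larger. At the saddle point, in eight of ten of the card's reactions C8-C3 measures between 2.11 Å and 2.60 Å; the card's estimate is 2.39 Å, the calculated length 2.23 Å; in eight of ten of the card's reactions C5-O7 measures between 1.58 Å and 2.08 Å; the card's estimate is 1.86 Å, the calculated length 2.11 Å.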